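`CC(C)/[CH:8]=[S+:2]/[O-:9].c1coc([C:5]#[CH:4])c1`

Five atoms make up the ring in which the bonds change: C8, S2 and O9 from one molecule, C4 and C5 from the other. The sulfur-containing molecule, `CC(C)/[CH:8]=[S+:2]/[O-:9]`, has a three-atom chain at its reacting end. C8 is joined to S2 by a double bond and S2 is joined to O9 by a single bond; S2 carries a formal positive charge and O9 a formal negative charge. C8 bears one hydrogen and an isopropyl group, and as drawn the isopropyl group stands trans to O9 across the C8-S2 double bond. The other molecule, `c1coc([C:5]#[CH:4])c1`, is a furan with a triple bond attached to it. C4 and C5 are the two carbons of that triple bond. C4 is the terminal carbon and bears one hydrogen; C5 bears the furan ring, attached through the ring carbon next to the furan oxygen.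

In the reaction, a new bond C8-C4 forms between the isopropyl-bearing carbon and the terminal carbon, and a new bond O9-C5 forms between the oxygen end of the chain and the furan-bearing carbon, while C8-S2 drops to a single bond and C4-C5 drops to a double bond. The product, `CC(C)[C@H:8]1[S:2][O:9][C:5](c2ccco2)=[CH:4]1`, contains a five-membered ring of one sulfur, one oxygen and three carbons, and it carries no formal charges. Around this ring the atoms run S2, O9, C5, C4, C8 and back to S2. The isopropyl group stays on C8, which keeps its hydrogen and is the drawn stereocentre of the product. The furan ring stays on C5, next to O9, and C4 keeps its hydrogen. As drawn, this reaction is a 1,3-dipolar cycloaddition of a sulfine (a thiocarbonyl oxide) to an alkyne; a card of that class is counted over 44 such reactions that we have computed ourselves, each with a path that joins its two ends; all of them are computed here along the path that bonds the substituted carbon of the alkyne to the oxygen end of the dipole, and vary in the group trans to the oxygen on the thiocarbonyl S-oxide's hydrogen-bearing carbon and in the group on the triple bond. Energies are electronic energies at ωB97M-V/def2-TZVP//B3LYP-D3(BJ)/def2-SVP in the gas phase; a barrier counts from the separated molecules. The card's barriers have a median of 17.9 kcal/mol; eight of ten lie between 15.9 kcal/mol and 20.4 kcal/mol. As an estimate for a member left out, the median of the others has a mean absolute error of 1.3 kcal/mol; for 75% of the members it lies within two kcal/mol. Left out in its turn, this reaction is given 17.9 kcal/mol. Computed for this reaction itself, the barrier is 20.9 kcal/mol. This barrier lies over the upper end of the span in which eight of ten of the card's barriers lie. The estimate missed by 3.0 kcal/mol, too low; that is larger than the card's mean error of 1.3 kcal/mol. At the saddle point, C8-C4 measures 2.06 Å to 2.24 Å in eight of ten of the card's reactions, 2.10 Å by the card's estimate and 2.05 Å in the calculation; O9-C5 measures 2.13 Å to 2.42 Å in eight of ten of the card's reactions, 2.35 Å by the card's estimate and 2.72 Å in the calculation. By how far its bonds have changed, this is an early transition state.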